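The question is which bonds are made and broken in `C[S@@:4](=[O:9])[C:7]1(c2ccc(C#N)cc2)CC[CH2:3]1>>C[S:4][OH:9].N#Cc1ccc([C:7]2=[CH:3]CC2)cc1`, and what the molecules on its two sides are.

As drawn, from left to right, this step is a sulfoxide syn elimination.

H3-O9 has to be made, and H3-C3 and C7-S4 have to be broken. The left side holds one molecule, a sulfoxide built on a cyclobutane. Its sulfur, S4, carries a methyl group and O9, drawn with a double bond, and its third bond goes to C7. S4 is drawn as a stereocentre. C7 bears a benzene ring, and that ring has a cyano group para to C7. The two remaining bonds of C7 lie in the cyclobutane: one goes to C3, the other to a methylene group. C3 is itself a methylene carbon, carrying H3 and one further hydrogen. O9 carries no hydrogen on this side.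

The right side holds two molecules. One is methanesulfenic acid, in which S4 carries the methyl group and a single bond to O9, and O9 carries the former H3. The sulfur-oxygen bond is drawn double on the left and single on the right. The other molecule is a cyclobutene bearing the cyanophenyl group. C3-C7 rises to a double bond. On this side C7 has the benzene ring as its substituent, and C3 has one hydrogen. H3 passes from C3 to O9. The two carbons that lose a partner, C3 and C7, are directly bonded neighbours, and the oxygen that receives H3 is bonded to the sulfur that leaves C7.

Each reaction energy is taken between the separate, relaxed molecules of the two sides; all energies are electronic energies in the gas phase; both levels are run on one set of geometries, from B3LYP-D3(BJ)/def2-SVP.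

From B3LYP/def2-SVP to B3LYP-D3(BJ)/def2-SVP this step's reaction energy goes from 3.3 kcal/mol to 14.4 kcal/mol; that is a shift of +11.1 kcal/mol.

Among the 121 steps counted for this class, the same change of level shifts the reaction energy by +8.4 kcal/mol in the median, by +6.2 kcal/mol to +11.4 kcal/mol in eight of ten; this step is among those counted and lies inside that span.

With a further step of this class in hand, the class's rule gives that step's reaction energy at B3LYP-D3(BJ)/def2-SVP as the one at B3LYP/def2-SVP plus 8.4 kcal/mol, with a margin of 3.0 kcal/mol (how far that span reaches from its median); that margin is on the change of level alone.

Worked on this step, 3.3 kcal/mol plus 8.4 kcal/mol makes 11.7 kcal/mol; at B3LYP-D3(BJ)/def2-SVP the calculation gives 14.4 kcal/mol; the two values lie 2.7 kcal/mol apart, inside the margin; the rule aside, 11.1 kcal/mol separates the value at B3LYP/def2-SVP from the value at B3LYP-D3(BJ)/def2-SVP.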